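`COC(OC)[N+:5](=[CH2:8])[CH-:1]/[CH:9]=[CH:10]\[CH3:2]`

A: The bond to make is H2-C8 and the bond to break is H2-C2, in `COC(OC)[N+:5](=[CH2:8])[CH-:1]/[CH:9]=[CH:10]\[CH3:2]>>COC(OC)[N:5]([CH3:8])/[CH:1]=[CH:9]\[CH:10]=[CH2:2]`.

B: As drawn, from left to right, this step is a [1,6] shift of hydrogen from a methyl group, cis to the dipole on the far carbon of the vinyl group, to the methylene end of a vinyl azomethine ylide, giving an N-methyl-1-aminodiene.

A: H2 leaves the methyl carbon C2 and arrives on the methylene carbon C8. Around it the skeleton rewrites itself: C2-C10 rises to a double bond, C9-C1 rises to a double bond, C10-C9 drops to a single bond and N5-C8 drops to a single bond. The reactant carries a positive charge on N5 and a negative charge on C1, and the product carries neither.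

B: One saddle point separates the two ends. How high is it, which kind of energy are we quoting, and from which starting point do we count?

A: Take the plain case. What follows is electronic energy at ωB97M-V/def2-TZVP on geometries from B3LYP-D3(BJ)/def2-SVP in the gas phase, with each barrier counted from the reactant at its lowest located minimum, wherever nothing else is named. The hydrogen transfer costs a 7.8 kcal/mol barrier above the reactant at its lowest located minimum, in electronic energy at ωB97M-V/def2-TZVP//B3LYP-D3(BJ)/def2-SVP in the gas phase.

B: That is the bare electronic energy. What happens when vibrations enter?

A: Zero-point energy is the vibrational energy that a molecule keeps even at absolute zero. With that term included, the transfer costs a 6.8 kcal/mol barrier above the reactant at its lowest located minimum, in electronic energy with zero-point energy at ωB97M-V/def2-TZVP//B3LYP-D3(BJ)/def2-SVP in the gas phase.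

B: And enthalpy?

A: Here the transfer has a 5.7 kcal/mol barrier above the reactant at its lowest located minimum, in enthalpy at ωB97M-V/def2-TZVP//B3LYP-D3(BJ)/def2-SVP in the gas phase.

B: Free energy?

A: The harmonic treatment yields an 8.8 kcal/mol barrier above the reactant at its lowest located minimum, in free energy (harmonic, 1 atm) at ωB97M-V/def2-TZVP//B3LYP-D3(BJ)/def2-SVP in the gas phase.

B: What of the low modes?

A: Treated after Grimme, they yield an 8.2 kcal/mol barrier above the reactant at its lowest located minimum, in free energy (low modes after Grimme, 1 atm) at ωB97M-V/def2-TZVP//B3LYP-D3(BJ)/def2-SVP in the gas phase.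

B: And the standard state?

A: With the other standard state, the harmonic treatment has an 8.8 kcal/mol barrier above the reactant at its lowest located minimum, in free energy (harmonic, 1 M) at ωB97M-V/def2-TZVP//B3LYP-D3(BJ)/def2-SVP in the gas phase. The Grimme treatment has an 8.2 kcal/mol barrier above the reactant at its lowest located minimum, in free energy (low modes after Grimme, 1 M) at ωB97M-V/def2-TZVP//B3LYP-D3(BJ)/def2-SVP in the gas phase.

B: Does the starting point of the count offer another number?

A: The path begins in a minimum of its own. The climb from it comes out as a 4.8 kcal/mol barrier above the minimum at the reactant end of the path, in electronic energy at ωB97M-V/def2-TZVP//B3LYP-D3(BJ)/def2-SVP in the gas phase.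

B: Where does the step lead?

A: The step has a reaction energy that comes to -30.7 kcal/mol between the minima at the two ends of the path, in electronic energy at ωB97M-V/def2-TZVP//B3LYP-D3(BJ)/def2-SVP in the gas phase.

B: The step also has a reaction energy that comes to -26.1 kcal/mol between the minima at the two ends of the path, in electronic energy at B3LYP-D3(BJ)/def2-SVP in the gas phase.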